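`Fc1ccc([N:7]=[N+:1]=[N-:9])cc1.C[C:3]#[CH:2]`

What goes along with the barrier when the group on N7 is changed in this ring closure?

Start at N7, the one position that varies. Twelve groups are tried there: 4-fluorophenyl, 4-chlorophenyl, 4-nitrophenyl, 4-methylphenyl, 4-(methylthio)phenyl, 3-nitrophenyl, 3-cyanophenyl, 3-methoxyphenyl, 2-chlorophenyl, isopropyl, tert-butyl and phenylsulfonyl. The partner in every member is `C#CC`. Take the 4-fluorophenyl member as drawn: `Fc1ccc([N:7]=[N+:1]=[N-:9])cc1.C[C:3]#[CH:2]>>C[c:3]1[n:9][n:1][n:7](-c2ccc(F)cc2)[cH:2]1`. Two bonds form, N7-C2 and N9-C3, in the same step. The product as drawn carries a new ring of five atoms. In that ring N7 keeps the varied group and C3 holds the methyl group.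

Now sort the groups by the atom bonded to N7. Nine members put a carbon of a benzene ring there. Within those nine, five carry the substituent opposite the carbon bonded to N7, three carry it as in 3-nitrophenyl, and 2-chlorophenyl has it on the ring atom next to that carbon. The isopropyl and tert-butyl members put a carbon outside any ring on N7. The phenylsulfonyl member puts sulfur there, as in `[N-:9]=[N+:1]=[N:7]S(=O)(=O)c1ccccc1`. Every change thus sits on N7 or beyond it, and N7 is one end of a new bond.

How high is the climb for each member? The setting, unless another is named: electronic energy, ωB97M-V/def2-TZVP//B3LYP-D3(BJ)/def2-SVP, the gas phase, with a barrier measured from the complex of the two partners. The lowest barrier in electronic energy above the complex of the two partners at ωB97M-V/def2-TZVP//B3LYP-D3(BJ)/def2-SVP in the gas phase in the series is 22.5 kcal/mol, for the phenylsulfonyl member. Set the 4-fluorophenyl member beside the isopropyl member: the barrier in electronic energy above the complex of the two partners at ωB97M-V/def2-TZVP//B3LYP-D3(BJ)/def2-SVP in the gas phase for the 4-fluorophenyl member, 24.4 kcal/mol, and that for the isopropyl member, 23.6 kcal/mol, are about the same. The next pair brings a nitro group and a methyl group on the ring, and the barrier in electronic energy above the complex of the two partners at ωB97M-V/def2-TZVP//B3LYP-D3(BJ)/def2-SVP in the gas phase for the 4-methylphenyl member, 24.5 kcal/mol, is lower than that for the 3-nitrophenyl member, 25.7 kcal/mol. A chlorine on the ring meets a tert-butyl group in the following pair, where the barrier in electronic energy above the complex of the two partners at ωB97M-V/def2-TZVP//B3LYP-D3(BJ)/def2-SVP in the gas phase for the 4-chlorophenyl member, 24.4 kcal/mol, and that for the tert-butyl member, 24.2 kcal/mol, are about the same. For the two members with sulfur or nitrogen at the far side of the ring, the barrier in electronic energy above the complex of the two partners at ωB97M-V/def2-TZVP//B3LYP-D3(BJ)/def2-SVP in the gas phase for the 4-nitrophenyl member, 24.1 kcal/mol, and that for the 4-(methylthio)phenyl member, 24.5 kcal/mol, are about the same. Then come the cyano group and the chlorine next to the nitrogen-bearing carbon: the barrier in electronic energy above the complex of the two partners at ωB97M-V/def2-TZVP//B3LYP-D3(BJ)/def2-SVP in the gas phase for the 3-cyanophenyl member, 24.5 kcal/mol, and that for the 2-chlorophenyl member, 24.1 kcal/mol, are about the same. The 3-methoxyphenyl member stands alone with a 24.8 kcal/mol barrier in electronic energy above the complex of the two partners at ωB97M-V/def2-TZVP//B3LYP-D3(BJ)/def2-SVP in the gas phase for the 3-methoxyphenyl member. Across the twelve, the calculation finds a range of 3.2 kcal/mol between the lowest and the highest value of the barrier in electronic energy above the complex of the two partners at ωB97M-V/def2-TZVP//B3LYP-D3(BJ)/def2-SVP in the gas phase in the series.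

Where on the path does the saddle point lie? Charges are IAO charges and bond orders are Wiberg bond orders in the IAO basis, at B3LYP-D3(BJ)/def2-SVP. The transition state is early in all twelve members. Is one of the two new bonds ahead of the other? At the transition state of the phenylsulfonyl member, N7-C2 and N9-C3 are about equally far along, and N9-C3 and N7-C2 are about equally far along at the transition state of the 4-nitrophenyl member.

Now read one distance member by member. The optimised structures have an N9-C3 distance of 2.21 Å at the transition state of the phenylsulfonyl member, an N9-C3 distance of 2.21 Å at the transition state of the isopropyl member and an N9-C3 distance of 2.17 Å at the transition state of the tert-butyl member. Beside these stand an N9-C3 distance of 2.16 Å at the transition state of the 4-methylphenyl member, an N9-C3 distance of 2.16 Å at the transition state of the 3-methoxyphenyl member and an N9-C3 distance of 2.16 Å at the transition state of the 4-(methylthio)phenyl member. The halogen-bearing rings give an N9-C3 distance of 2.15 Å at the transition state of the 4-fluorophenyl member, an N9-C3 distance of 2.15 Å at the transition state of the 4-chlorophenyl member and an N9-C3 distance of 2.15 Å at the transition state of the 2-chlorophenyl member. The remaining three show an N9-C3 distance of 2.13 Å at the transition state of the 3-nitrophenyl member, an N9-C3 distance of 2.13 Å at the transition state of the 3-cyanophenyl member and an N9-C3 distance of 2.12 Å at the transition state of the 4-nitrophenyl member.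

Does the N9-C3 distance at the transition state go along with the barrier?

Among the twelve members, in every pair that differs in both, the lower barrier in electronic energy above the complex of the two partners at ωB97M-V/def2-TZVP//B3LYP-D3(BJ)/def2-SVP in the gas phase goes with the longer N9-C3 distance at the transition state; in eight further pairs the barrier differs though that distance does not.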